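The bonds at stake stand in `C[CH2:6][CH2:3][C:1](=O)C(N)(O)O>>NC(O)(O)[CH:1]=O.C[CH:6]=[CH2:3]`: C1-H6 has to be made, C6-H6 and C3-C1 have to be broken. What changes in this step is this: a carbon-hydrogen bond forms, a carbon-carbon bond breaks, a carbon-hydrogen bond breaks and a carbon-carbon single bond becomes a double bond; the class of this step holds steps that start from one molecule, taken from two public data sets and computed anew, that share one pattern of such changes with it. Of a structure only the changing bonds, and which of them have an atom in common, decide on membership; 10 non-hydrogen atoms is the largest member's size. The starting material is a single open-chain ketone, and C1 is its carbonyl carbon. On one side C1 is joined to a carbon that carries an amino group and two hydroxyl groups, and on the other side to C3, the start of a propyl chain. C3 is a methylene carbon, bonded to C1 and to C6. C6 is the next methylene along the chain; it bears H6, a second hydrogen and the terminal methyl group. Between H6 and C1 lie C6 and C3. At the saddle point C1, H6, C6 and C3 make up a ring of four atoms. Two molecules come out of the step. One is a small aldehyde: C1 keeps its oxygen and now bears the former H6 in place of C3. The other is propene, in which C3-C6 rises to a double bond, with C3 as the methylene end and C6 bearing the methyl group and one hydrogen. Geometries from B3LYP-D3(BJ)/def2-SVP; on them electronic energies in the gas phase, barriers from the minimum at the reactant end of the path. 71.0 kcal/mol at B3LYP-D3(BJ)/def2-SVP, 73.0 kcal/mol at ωB97M-V/def2-TZVP: this step's barrier moves by +2.0 kcal/mol between the two. Among the 309 steps of its class computed alike the median move is +2.7 kcal/mol; between +0.1 kcal/mol and +5.4 kcal/mol lie eight of ten: this step lies inside that span. For a next step computed alike expect the barrier at ωB97M-V/def2-TZVP within 2.7 kcal/mol of its barrier at B3LYP-D3(BJ)/def2-SVP plus the class's median: eight of ten or more of the counted steps lay inside. On this step itself the barrier at B3LYP-D3(BJ)/def2-SVP lies 2.0 kcal/mol from the one at ωB97M-V/def2-TZVP; the median added brings it to 73.7 kcal/mol, 0.7 kcal/mol away: within the allowance. This step is one of the 309 steps counted.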